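`CC(C)c1cccc[n:1]1.[CH2:5]1[O:2][O:3]1`

Let us start with what the drawing gives us. In the pyridine, one ring carbon next to N1 carries an isopropyl group, the other ring carbon next to N1 carries a hydrogen, and N1 itself has no substituent. In the other molecule, C5, O2 and O3 make up a three-membered ring, with two hydrogens on C5 and O2 bonded directly to O3.

Here is the step as drawn: `CC(C)c1cccc[n:1]1.[CH2:5]1[O:2][O:3]1>>CC(C)c1cccc[n+:1]1[O-:2].[CH2:5]=[O:3]`.

As drawn, from left to right, this step is an oxidation of a pyridine at nitrogen to its N-oxide by a dioxirane.

Let us go through the two sides atom by atom. N1-O2 forms, O2-O3 breaks and O2-C5 breaks, so O2 leaves the three-membered ring and ends up on nitrogen. On the right, N1 has a formal positive charge and O2 a formal negative one. O3-C5 rises to a double bond, and those two atoms leave as the small carbonyl molecule `C=O`.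

Now for what the drawing leaves open. How high is the barrier to this saddle point? What number does each level put on it, and on the reaction energy? The saddle point and the minima on both sides are optimised at B3LYP-D3(BJ)/def2-SVP, and each of the other levels is a single point on those geometries. The setting, unless another is named: electronic energy, B3LYP-D3(BJ)/def2-SVP, the gas phase, with a barrier measured from the separated molecules.

We begin with the geometry's own level, where the calculation gives a 7.3 kcal/mol barrier at B3LYP-D3(BJ)/def2-SVP in the gas phase, in electronic energy, above the separated molecules. Turning to the products, we find a -35.9 kcal/mol reaction energy at B3LYP-D3(BJ)/def2-SVP in the gas phase, in electronic energy, between the separate, relaxed molecules of the two sides.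

Next we keep the name of the method and change the basis set. What do we get? The climb comes out as a 7.3 kcal/mol barrier at B3LYP-D3(BJ)/6-31G(d)//B3LYP-D3(BJ)/def2-SVP in the gas phase, in electronic energy, above the separated molecules. On the product side, we have a -31.5 kcal/mol reaction energy at B3LYP-D3(BJ)/6-31G(d)//B3LYP-D3(BJ)/def2-SVP in the gas phase, in electronic energy, between the separate, relaxed molecules of the two sides. Set against B3LYP-D3(BJ)/def2-SVP, B3LYP-D3(BJ)/6-31G(d)//B3LYP-D3(BJ)/def2-SVP moves the barrier, counted from the separated molecules, by 0.0 kcal/mol: the two values count as about the same; both barriers are in electronic energy in the gas phase.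

Now we turn to a level with a different name for both the method and the basis set, ωB97X-D/def2-TZVP. Single points on our geometries yield a 17.3 kcal/mol barrier at ωB97X-D/def2-TZVP//B3LYP-D3(BJ)/def2-SVP in the gas phase, in electronic energy, above the separated molecules. For the products, the computed value is a -30.8 kcal/mol reaction energy at ωB97X-D/def2-TZVP//B3LYP-D3(BJ)/def2-SVP in the gas phase, in electronic energy, between the separate, relaxed molecules of the two sides. Set against B3LYP-D3(BJ)/def2-SVP, ωB97X-D/def2-TZVP//B3LYP-D3(BJ)/def2-SVP raises the barrier, counted from the separated molecules, by 10.0 kcal/mol; both barriers are in electronic energy in the gas phase.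

That leaves M06-2X/def2-TZVP, and the same two questions. The climb now stands at a 21.9 kcal/mol barrier at M06-2X/def2-TZVP//B3LYP-D3(BJ)/def2-SVP in the gas phase, in electronic energy, above the separated molecules. We write beside it a -28.3 kcal/mol reaction energy at M06-2X/def2-TZVP//B3LYP-D3(BJ)/def2-SVP in the gas phase, in electronic energy, between the separate, relaxed molecules of the two sides. Set against B3LYP-D3(BJ)/def2-SVP, M06-2X/def2-TZVP//B3LYP-D3(BJ)/def2-SVP raises the barrier, counted from the separated molecules, by 14.6 kcal/mol; both barriers are in electronic energy in the gas phase.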